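What could a forecaster see here, and what stayed hidden? The forecaster saw the structures and the bonds that change, and it saw no number of the calculation. The reaction as drawn is `COC[N:5]=[N+:8]=[N-:9].CC(=O)[C:3]#[CH:1]>>COC[n:5]1[n:8][n:9][cH:1][c:3]1C(C)=O`. As drawn, from left to right, this step is a 1,3-dipolar cycloaddition of an azide to an alkyne. Partner A is `COC[N:5]=[N+:8]=[N-:9]`, which bears N5, N8 and N9, and partner B is `[CH:1]#[C:3]C(C)=O`, which bears C1 and C3. In the drawing, N5 bears the methoxymethyl group, C3 bears the acetyl group and C1 is the terminal carbon with its hydrogen. The product is a five-membered ring. N5-C3 forms and N9-C1 forms, and these two new bonds close it.

What has to be known to place these contacts at the saddle point? The forecaster reasoned that the acetyl group on C3 would withdraw electron density from the alkyne and make C1 the electrophilic site. It mistook N9 for the nucleophilic end, which in an azide is the substituted nitrogen, here N5. It concluded that N9-C1 should be the more advanced contact and that N5-C3 should trail it. It expected a definite length for each, with N9-C1 the shorter of the two.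

And what would the climb cost? The forecaster reasoned that the azide would have to bend and the alkyne would have to distort. It expected a cost in entropy from joining two molecules, and it thought the acetyl group would ease the electronic part. Out of these items it guessed one figure for the barrier.

Where on the way would the saddle point lie? The forecaster reasoned that the strongly exergonic ring closure would place it before the midpoint. It judged that the distortion needed would bring it back to the centre, and it settled on central.

Now the calculation, starting with the geometry. How long is the contact at the substituted nitrogen? The optimised structure has N5-C3 measuring 2.21 Å at the transition state. The forecast of 2.35 Å for N5-C3 is 0.14 Å longer than the calculated value and counts as a hit. At the other end of the azide stands N9-C1 measuring 2.08 Å. On this distance, the forecast of 2.15 Å for N9-C1 is 0.07 Å longer than the calculated value and counts as a hit. For scale, the path ends with N5-C3 measuring 1.37 Å at the product end of the path and N9-C1 measuring 1.35 Å.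

A length is one thing, and how much bond stands there is another question. The bond orders are of Wiberg's kind, in the IAO basis and the charges are IAO charges, at B3LYP-D3(BJ)/def2-SVP. The forming bonds stand at a bond order of 0.26 for N5-C3 at the transition state and a bond order of 0.36 for N9-C1. Of the bonds already present, the saddle point carries a bond order of 2.12 for N8-N9 and a bond order of 2.48 for C3-C1.

How far along is each forming bond, measured against its whole change? N5-C3 has made 21% of its change in bond order, and N9-C1 has made 25% of its change in bond order. At the transition state, N9-C1 and N5-C3 are about equally far along, with a synchronicity of 0.91 at the transition state. The path has a single stage. On average the two forming bonds stand at 23% of their change in bond order at the transition state. The blind forecast that the transition state would be central does not hold: the saddle point is early.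

Is charge moving between the partners at that point? Partner A has given up 0.06 e of charge at the transition state, and partner B has taken up 0.06 e of charge at the transition state. Which pairing of frontier orbitals has the narrower gap? The gap from the HOMO of partner A to the LUMO of partner B at B3LYP-D3(BJ)/def2-SVP, 5.5 eV, is smaller than the gap from the HOMO of partner B to the LUMO of partner A at B3LYP-D3(BJ)/def2-SVP, 6.6 eV.

That leaves the energy at stake, and for it the terms must be fixed. Unless something else is named, an energy here is a free energy (low modes after Grimme, 1 atm) at ωB97M-V/def2-TZVP on geometries from B3LYP-D3(BJ)/def2-SVP in the gas phase and a barrier is counted from the separated molecules. Across the whole step the calculation arrives at a reaction energy that comes to -58.8 kcal/mol in free energy (low modes after Grimme, 1 atm) between the separate, relaxed molecules of the two sides at ωB97M-V/def2-TZVP//B3LYP-D3(BJ)/def2-SVP in the gas phase. What does a continuum in place of the gas phase do to the climb? At B3LYP-D3(BJ)/def2-SVP, in electronic energy, the SMD (solvation model based on density) continuum model of acetonitrile in place of the gas phase raises the barrier, counted from the separated molecules, by 2.4 kcal/mol. At B3LYP-D3(BJ)/def2-SVP, in electronic energy, the SMD (solvation model based on density) continuum model of toluene in place of the gas phase moves the barrier, counted from the separated molecules, by 0.9 kcal/mol: the two values count as about the same. How much does the answer depend on the method? Level after level on the same structures (the saddle point and the minima on both sides, from B3LYP-D3(BJ)/def2-SVP), the barrier in free energy (low modes after Grimme, 1 atm) above the separated molecules in the gas phase reads 22.5 kcal/mol at B3LYP-D3(BJ)/def2-SVP, 27.4 kcal/mol at B3LYP-D3(BJ)/def2-TZVP, 25.9 kcal/mol at M06-2X/6-31G(d), 31.2 kcal/mol at ωB97X-D/def2-TZVP and 29.0 kcal/mol at ωB97M-V/def2-TZVP. The blind forecast of 27.0 kcal/mol for the barrier in free energy (low modes after Grimme, 1 atm) above the separated molecules at ωB97M-V/def2-TZVP//B3LYP-D3(BJ)/def2-SVP in the gas phase lies 2.0 kcal/mol under the calculated value and counts as a hit.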